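Let us begin with what is on the board. We have two dienes, `C=C/C=C\OC` and `C=C/C=C\Cl`, and each meets the same alkene, `N#C/C=C/Cl`. We write the methoxy case out with its labels: `CO/[CH:2]=[CH:3]\[CH:6]=[CH2:4].N#C/[CH:8]=[CH:1]/Cl>>CO[C@H:2]1[CH:3]=[CH:6][CH2:4][C@H:1](Cl)[C@H:8]1C#N`. On the alkene, C8 carries the cyano group and C1 carries a chlorine. On the diene, C4 is a bare methylene end, and C2 at the other end carries the group that we vary: a methoxy group in one member, a chlorine in the other. Two new bonds form, C2-C8 and C4-C1, and the six atoms C2, C3, C6, C4, C1 and C8 close a ring. C6-C3 rises to a double bond, while C3-C2, C4-C6 and C1-C8 each drop to a single bond. So the group we change stands directly on an atom that takes a new bond.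

What would one expect from the structures alone? The forecaster reasoned that the methoxy group would donate into the diene far more strongly than chlorine. It reasoned that this donation would raise the highest occupied orbital of the diene and, mistakenly, that it would concentrate that orbital on C2, to pair with a large coefficient on C8; in fact the diene end with the larger coefficient is C4, and the alkene's lowest unoccupied orbital is larger on C1. It thought chlorine would be a weak donor and a poorer partner. The forecaster assumed the methoxy group would carry a slightly greater penalty for its size on C2 but judged that the electronic effect would be the stronger one. The forecaster expected the methoxy member to have the lower barrier and guessed at the size of the gap between the two.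

What follows is electronic energy at ωB97M-V/def2-TZVP on geometries from B3LYP-D3(BJ)/def2-SVP in the gas phase wherever nothing else is named, with each barrier counted from the separated molecules. On the direction, the blind forecast that the methoxy member would have the lower barrier holds: the barrier in electronic energy above the separated molecules at ωB97M-V/def2-TZVP//B3LYP-D3(BJ)/def2-SVP in the gas phase for the methoxy member, 21.4 kcal/mol, is lower than that for the chloro member, 28.5 kcal/mol. The blind forecast of 3.0 kcal/mol for the gap by which the methoxy member would lie below the other, both barriers taken in electronic energy above the separated molecules at ωB97M-V/def2-TZVP//B3LYP-D3(BJ)/def2-SVP in the gas phase, came out 4.1 kcal/mol too small. In the calculation, the barrier in electronic energy above the separated molecules at ωB97M-V/def2-TZVP//B3LYP-D3(BJ)/def2-SVP in the gas phase of the chloro member lies 7.1 kcal/mol above that of the methoxy member.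

We now go to the two exo transition states, one bond at a time. By bond order is meant the Wiberg bond order in the IAO basis, at B3LYP-D3(BJ)/def2-SVP. The group we changed stands on C2. We begin with the bond that this carbon makes, C2-C8. In the optimised structures, C2-C8 at the transition state of the chloro member, 2.51 Å, is shorter than that bond at the transition state of the methoxy member, 2.82 Å. Then we cross to the methylene end and the other new bond. Here C4-C1 at the transition state of the methoxy member, 1.92 Å, is shorter than that bond at the transition state of the chloro member, 2.07 Å.

Which of the two bonds has gone further within each member? At the transition state of the methoxy member, C2-C8 is less advanced than C4-C1, and at the transition state of the chloro member, C2-C8 is less advanced than C4-C1.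

Now both forming bonds at once: how far have they come on average, and how evenly? The mean share of their change in bond order that the two forming bonds have made at the transition state of the methoxy member, 36%, and that at the transition state of the chloro member, 37%, are about the same. The synchronicity at the transition state of the methoxy member, 0.49, is smaller than that at the transition state of the chloro member, 0.75. And where on the path do these saddle points stand? The transition state is early in both members.

Where does each step end, once the ring is closed? On the computed energies, the reaction energy in electronic energy between the separate, relaxed molecules of the two sides at ωB97M-V/def2-TZVP//B3LYP-D3(BJ)/def2-SVP in the gas phase for the methoxy member, -45.3 kcal/mol, is higher than that for the chloro member, -46.5 kcal/mol.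

We come back to the bond at the changed carbon. Does the C2-C8 distance at the transition state go along with the barrier in this pair?

In this pair the lower barrier in electronic energy above the separated molecules at ωB97M-V/def2-TZVP//B3LYP-D3(BJ)/def2-SVP in the gas phase goes with the longer C2-C8 distance at the transition state.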